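Faced with these structures, a forecaster's first thought would be of the cage: which bonds are to go, and what would be left behind? The drawing settles that much: `N#Cc1ccc([C@:8]23O[C@H:9]([CH:7]=[CH:6]2)[C:4](C(F)(F)F)=[C:2]3C(F)(F)F)cc1>>N#Cc1ccc(-[c:8]2o[cH:9][c:4](C(F)(F)F)[c:2]2C(F)(F)F)cc1.[CH:6]#[CH:7]`. The step drawn here, read from left to right, is a retro-Diels-Alder loss of an alkyne from a 7-oxanorbornadiene to a furan.

Reading the labels, C8 carries the cyanophenyl group and the bridging oxygen, and C9 carries that same oxygen and a hydrogen. C6 and C7 form the bare two-carbon bridge, joined by a double bond. C2 and C4 each hold a trifluoromethyl group, and they too are joined by a double bond. The bonds C8-C6 and C9-C7 break, and C6 and C7 leave as acetylene.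

What should a reader expect from this before any calculation? The forecaster reasoned that the cyanophenyl group should stabilize radical or positive character at C8 as its bond to C6 lengthens. It expected C8-C6 to be the longer of the two bonds at the transition state. The forecaster argued that the two trifluoromethyl groups would leave the emerging furan less stabilized and would raise the barrier. The forecaster judged that acetylene would be a high-energy fragment to release and that the step would gain little in electronic energy. It concluded that the transition state would be late, with the two bonds well stretched.

So what has to be known, and in what order? First, is there one saddle point between the two sides? The transition state has a single imaginary frequency of 568i cm-1, and along the path the bonds change in one stage. Which bonds carry that motion? Of the stretching of the two breaking bonds in the imaginary mode, C8-C6 makes up 40%.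

How long are those bonds before anything happens? The calculation starts the path from a C8-C6 distance of 1.55 Å at the reactant end of the path and a C9-C7 distance of 1.55 Å. And how long are they at the saddle point? For the aryl-bearing carbon the optimised structure has a C8-C6 distance of 2.21 Å at the transition state. The forecast of 2.25 Å for C8-C6 came out 0.04 Å too long, which counts as a hit. At the hydrogen-bearing carbon the same structure shows a C9-C7 distance of 2.03 Å. The forecast of 2.10 Å for C9-C7 came out 0.07 Å too long, which counts as a hit. Set side by side, C9-C7 at the transition state, 2.03 Å, is shorter than C8-C6, 2.21 Å.

What does reaching that structure cost? An energy needs its terms fixed. The level is ωB97M-V/def2-TZVP//B3LYP-D3(BJ)/def2-SVP in the gas phase and the energies are given in electronic energy, unless something else is named; a barrier is counted from the reactant at its lowest located minimum. Across the whole step the calculation arrives at a reaction energy in electronic energy between the separate, relaxed molecules of the two sides at ωB97M-V/def2-TZVP//B3LYP-D3(BJ)/def2-SVP in the gas phase that comes to 14.9 kcal/mol. At this level the step lies further uphill than the forecast of little gain in energy suggested. And the climb itself? The computed answer is a barrier of 40.7 kcal/mol in electronic energy above the reactant at its lowest located minimum at ωB97M-V/def2-TZVP//B3LYP-D3(BJ)/def2-SVP in the gas phase. The blind forecast of 34.0 kcal/mol for the barrier in electronic energy above the reactant at its lowest located minimum at ωB97M-V/def2-TZVP//B3LYP-D3(BJ)/def2-SVP in the gas phase came out 6.7 kcal/mol too low.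

Where on the path does the saddle point lie? Bond orders can speak to that. Bond orders are Wiberg bond orders in the IAO basis and charges are IAO charges, at B3LYP-D3(BJ)/def2-SVP. What has happened around the emerging furan? There the transition state has C8-C2 with a bond order of 1.24 at the transition state, C4-C9 with a bond order of 1.24 and C2-C4 with a bond order of 1.49. Between the departing carbons the calculation shows C7-C6 with a bond order of 2.45. And their charges? The path carries a charge of -0.15 e on C6 at the reactant end of the path and a charge of -0.21 e on C6 at the transition state. The other departing carbon has a charge of -0.15 e on C7 at the reactant end of the path and a charge of -0.20 e on C7 at the transition state.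

That leaves the breaking bonds themselves, where the saddle point has C8-C6 with a bond order of 0.36 and C9-C7 with a bond order of 0.46. C8-C6 stands at 63% of its change in bond order, and C9-C7 stands at 53% of its change in bond order. On average the two breaking bonds stand at 58% of their change in bond order. The blind forecast that the transition state would be late does not hold: the transition state is central.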